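The question is how high the barrier of the step `CCOC/[C:3]([CH2:5]OCC)=[O+:4]/[O-:7]>>CCOC/[C:3](=[CH:5]/OCC)[O:4][OH:7]` is, how long the changing bonds are at its transition state, and what that transition state looks like.

The forecaster judged the ethoxy group on C5 to be the feature of these structures that mattered for the barrier. The step drawn here, read from left to right, is a 1,4-shift of a hydrogen from the syn alkyl group of a carbonyl oxide to its end oxygen. In the reactant C3 carries the ethoxymethyl group and C5, and it is double-bonded to O4, which bears the positive formal charge. O4 is joined to O7, which bears the negative one. C5 carries H5, a second hydrogen and the ethoxy group. Each side of the reaction is one molecule, and no partner enters. In the product the former H5 sits on O7, and the product carries no formal charges. The H5-C5 bond breaks and the H5-O7 bond forms, C5-C3 rises to a double bond and C3-O4 drops to a single bond.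

The forecaster reasoned that the lone pair on the ether oxygen should ease the electron deficiency developing at C5 in the transition state. It argued that the same oxygen would add conjugation to the new double bond in the product. Both effects should bring the barrier below that of a plain alkyl carbonyl oxide. The ethoxymethyl group on C3 was thought to be a spectator that should change little. The forecaster inferred its figure for the barrier from these effects. For the geometry the forecaster assumed a roughly symmetric transfer of H5 between C5 and O7. The forecaster expected H5-C5 to be clearly stretched at the transition state. It expected H5-O7 to be still somewhat longer than its final value. It reasoned that the two bonds would be about equally formed and broken, and it concluded that the transition state would sit centrally along the path.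

Now the calculation, starting with the height of the climb. Energies are given in electronic energy at ωB97M-V/def2-TZVP//B3LYP-D3(BJ)/def2-SVP in the gas phase, unless something else is named, and a barrier is counted from the reactant at its lowest located minimum. For this step the barrier in electronic energy above the reactant at its lowest located minimum in the gas phase, always with the saddle point and the minima on both sides as optimised at B3LYP-D3(BJ)/def2-SVP, comes to 24.1 kcal/mol at B3LYP-D3(BJ)/def2-SVP, 26.7 kcal/mol at B3LYP-D3(BJ)/def2-TZVP, 27.1 kcal/mol at M06-2X/6-31G(d), 25.1 kcal/mol at ωB97X-D/def2-SVP and 26.0 kcal/mol at ωB97M-V/def2-TZVP. The blind forecast of 14.0 kcal/mol for the barrier in electronic energy above the reactant at its lowest located minimum at ωB97M-V/def2-TZVP//B3LYP-D3(BJ)/def2-SVP in the gas phase was 12.0 kcal/mol too low. Solvent enters next: going from the gas phase to the SMD (solvation model based on density) continuum model of acetonitrile at B3LYP-D3(BJ)/def2-SVP, in electronic energy, raises the barrier, counted from the reactant at its lowest located minimum, by 2.5 kcal/mol. Likewise, going from the gas phase to the SMD (solvation model based on density) continuum model of toluene at B3LYP-D3(BJ)/def2-SVP, in electronic energy, raises the barrier, counted from the reactant at its lowest located minimum, by 1.3 kcal/mol. For the whole step from reactant to product the calculation has a reaction energy of -21.2 kcal/mol in electronic energy between the separate, relaxed molecules of the two sides at ωB97M-V/def2-TZVP//B3LYP-D3(BJ)/def2-SVP in the gas phase.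

Next comes the bond that H5 leaves. The path starts from an H5-C5 distance of 1.11 Å at the reactant end of the path, and the saddle point has an H5-C5 distance of 1.39 Å at the transition state. The forecast of 1.30 Å for H5-C5 was 0.09 Å too short, which counts as a hit.

The bond that H5 enters is the next one to read. The path ends on an H5-O7 distance of 0.97 Å at the product end of the path, and the saddle point has an H5-O7 distance of 1.33 Å at the transition state. The forecast of 1.23 Å for H5-O7 was 0.10 Å too short, which counts as a hit.

The next question is where charge sits on H5 and on the atom to which it moves. Bond orders are Wiberg bond orders in the IAO basis and charges are IAO charges, at B3LYP-D3(BJ)/def2-SVP. The path starts with H5 with a charge of 0.14 e at the reactant end of the path and O7 with a charge of -0.45 e. At the saddle point the calculation places H5 with a charge of 0.22 e at the transition state and O7 with a charge of -0.38 e.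

Then the bonds named above can be read at the saddle point. The optimised structure has an H5-O7 bond order of 0.40 and an H5-C5 bond order of 0.48. Beside them stand a C5-C3 bond order of 1.26 and a C3-O4 bond order of 1.32.

How far along are the two bonds to hydrogen at this point? H5-O7 has covered 45% of the way to its product bond order, and H5-C5 has covered 48% of the way to its product bond order. The two forming and breaking bonds have made 46% of their change in bond order on average, with a synchronicity of 0.97 at the transition state. H5-C5 and H5-O7 are about equally far along at the transition state, and along the path the bonds change in one stage. The blind forecast that the transition state would be central holds: this is a central transition state.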